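I start where the forecaster started. It could see the structures, the bonds that change, the level and the medium. It could see no number of the calculation. Here is the step as drawn: `C[S:8][O:4][C:1](C)(C)[C:7]#[C:2]c1ccco1>>C[S@:8](=[O:4])[C:2](c1ccco1)=[C:7]=[C:1](C)C`. The step drawn here, read from left to right, is a [2,3]-sigmatropic rearrangement of a propargylic sulfenate to an allenyl sulfoxide.

I read the left side atom by atom. S8 carries a methyl group and is bonded to O4. O4 is bonded to C1. C1 carries two methyl groups and is joined to C7. C7 is triple-bonded to C2. C2 carries the furan ring, at the ring carbon next to the ring oxygen. Now the right side. S8 keeps its methyl group, keeps O4 and is now bonded to C2 as well. C2, C7 and C1 make up an allene, with the two methyl groups on C1 and the furan ring on C2. I write the changes down one at a time. C2-S8 forms. C1-O4 breaks. C7-C1 rises to a double bond. O4-S8 rises to a double bond. C2-C7 goes from triple to double in the drawing.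

Now the forecast, step by step. The forecaster reasoned that the two methyl groups on C1 would weaken the breaking bond. The forecaster thought the furyl ring on C2 would lower the barrier further. It concluded that these groups should keep the barrier down. The forecaster argued that forming the sulfoxide would make the step strongly exothermic. The forecaster inferred that the transition state should therefore sit early. The forecaster pictured C1-O4 as stretched but short of broken. The forecaster pictured C2-S8 as still beyond a normal single bond between carbon and sulfur. The forecaster concluded that the geometry should look like the reactant.

I turn to the calculation now, one item at a time. I take the breaking bond. The path opens with a C1-O4 distance of 1.45 Å at the reactant end of the path. Next comes a C1-O4 distance of 1.94 Å at the transition state. The forecast of 1.95 Å for C1-O4 was 0.01 Å too long, which counts as a hit.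

Now the forming bond. The optimised structure has a C2-S8 distance of 2.40 Å. The forecast of 2.45 Å for C2-S8 was 0.05 Å too long, which counts as a hit. The path closes with a C2-S8 distance of 1.89 Å at the product end of the path.

Lengths are settled, so I move on. How far have the bonds come? Bond orders are Wiberg bond orders in the IAO basis and charges are IAO charges, at B3LYP-D3(BJ)/def2-SVP. The two bonds drawn as forming and breaking show a C2-S8 bond order of 0.32 at the transition state and a C1-O4 bond order of 0.42. Around them the calculation has a C7-C1 bond order of 1.34, an O4-S8 bond order of 1.12 and a C2-C7 bond order of 2.28. Now I put these on a scale. C2-S8 has made 42% of its change in bond order. C1-O4 has made 55% of its change in bond order. On average the two forming and breaking bonds stand at 49% of their change in bond order. As for the look of this structure, the blind forecast that the transition state would be early does not hold: this is a central transition state. The path has a single stage.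

I want the charges on sulfur and oxygen next, each beside its own starting value. For sulfur the calculation has S8 with a charge of 0.32 e at the reactant end of the path and S8 with a charge of 0.66 e at the transition state. For oxygen it has O4 with a charge of -0.51 e at the reactant end of the path and O4 with a charge of -0.68 e at the transition state.

One question remains: how high is the climb? The setting, unless another is named: enthalpy, M06-2X/def2-TZVP//B3LYP-D3(BJ)/def2-SVP, the gas phase, with a barrier measured from the minimum at the reactant end of the path. The overall balance of the step comes to a 0.7 kcal/mol reaction energy at M06-2X/def2-TZVP//B3LYP-D3(BJ)/def2-SVP in the gas phase, in enthalpy, between the minima at the two ends of the path. At this level and between these minima, the step is close to thermoneutral, not strongly exothermic as the forecaster had guessed. For the climb itself, the calculation gives a barrier of 21.1 kcal/mol at M06-2X/def2-TZVP//B3LYP-D3(BJ)/def2-SVP in the gas phase, in enthalpy, above the minimum at the reactant end of the path. The blind forecast of 14.0 kcal/mol for the barrier in enthalpy above the minimum at the reactant end of the path at M06-2X/def2-TZVP//B3LYP-D3(BJ)/def2-SVP in the gas phase was 7.1 kcal/mol too low. By experiment this kind of rearrangement runs downhill, even where a calculation makes it uphill: in solution, propargylic sulfenates as a rule turn wholly into the allenyl sulfoxides.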